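`N[CH:2]=[CH2:3].C=N[C:1](=[CH2:7])[CH3:4]`

I start with the bonds. C2-C7 forms. C3-H4 forms. C4-H4 breaks. That is the whole list of bonds made and broken: two made, one broken.

Now the molecules. One partner is `N[CH:2]=[CH2:3]`, an amino group on C2 and a methylene end at C3. The other is `C=N[C:1](=[CH2:7])[CH3:4]`. Here C1 carries the methylene C7, the methyl carbon C4 with H4 on it, and the nitrogen of the imine group.

I follow the atoms round. C7 attaches to C2. H4 leaves C4 and lands on C3. C2-C3 drops to a single bond. C7-C1 drops to a single bond. C1-C4 rises to a double bond. The product is `C=N[C:1]([CH2:7][CH:2](N)[CH3:3])=[CH2:4]`.

I count the reacting atoms at the saddle point: C1, C7, C2, C3, H4, C4. They form a ring of six atoms.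

The saddle point and the minima on both sides were optimised at B3LYP-D3(BJ)/def2-SVP. Every other level is a single point on those geometries.

What is open? How high is the barrier? How far does the number differ when I go to each of the other two levels?

I fix the convention before any number: barriers are counted from the separated molecules; unless something else is named they are given in electronic energy, in the gas phase, at B3LYP-D3(BJ)/def2-SVP.

Shifts come next, and I begin with the level closest in name. The calculation finds that, in electronic energy in the gas phase, the change from B3LYP-D3(BJ)/def2-SVP to B3LYP/def2-SVP//B3LYP-D3(BJ)/def2-SVP raises the barrier, counted from the separated molecules, by 6.3 kcal/mol.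

Then the remaining level. Here, in electronic energy in the gas phase, the change from B3LYP-D3(BJ)/def2-SVP to ωB97M-V/def2-TZVP//B3LYP-D3(BJ)/def2-SVP raises the barrier, counted from the separated molecules, by 9.0 kcal/mol.

Now the barriers themselves, in the same order of levels. At the geometry's own level the step has a barrier in electronic energy above the separated molecules at B3LYP-D3(BJ)/def2-SVP in the gas phase that comes to 30.7 kcal/mol.

The single points on those structures yield a barrier in electronic energy above the separated molecules at B3LYP/def2-SVP//B3LYP-D3(BJ)/def2-SVP in the gas phase that comes to 37.0 kcal/mol.

For the remaining level I write down a barrier in electronic energy above the separated molecules at ωB97M-V/def2-TZVP//B3LYP-D3(BJ)/def2-SVP in the gas phase that comes to 39.7 kcal/mol.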